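Question: which bonds have to be made and broken in `CC(=O)[N-:4][N+:8](C)=[CH2:6].c1csc([C:3]#[CH:1])c1>>CC(=O)[N:4]1[N:8](C)[CH2:6][C:3](c2cccs2)=[CH:1]1`, and what barrier does this step carry? As drawn, from left to right, this step is a 1,3-dipolar cycloaddition of an azomethine imine to an alkyne. The bonds to be made are C6-C3, between the methylene carbon and the alkyne carbon that bears the thiophene ring, and N4-C1, between the negatively charged nitrogen and the terminal alkyne carbon. The step breaks no bond outright. C6-N8 drops to a single bond. C3-C1 is a triple bond in the alkyne and a double bond in the product. In the azomethine imine `[CH2:6]=[N+:8](C)[N-:4]C(C)=O`, N4 carries the negative formal charge and an acetyl group. It is bonded to N8, which carries the positive formal charge and a methyl group and is doubly bonded to C6, a methylene end with no substituent. In the alkyne `[CH:1]#[C:3]c1cccs1`, the terminal carbon C1 bears a hydrogen, and C3 is attached to the thiophene ring at the ring carbon next to sulfur. The product `CC(=O)N1C=C(c2cccs2)CN1C` is uncharged and holds a new five-membered ring of two nitrogens and three carbons. Both barriers are electronic energies in the gas phase, counted from the separated molecules, on geometries from B3LYP-D3(BJ)/def2-SVP. The barrier of this step: 15.8 kcal/mol at B3LYP/def2-SVP; 7.5 kcal/mol at B3LYP-D3(BJ)/def2-SVP; the move, -8.3 kcal/mol. Over 54 steps of the class, computed alike, that change has a median of -7.6 kcal/mol; its middle eight tenths run from -9.3 kcal/mol to -6.8 kcal/mol: this step lies inside that span. A next step of this class computed alike: its barrier at B3LYP/def2-SVP plus the class's median, give or take 1.7 kcal/mol, is what to expect at B3LYP-D3(BJ)/def2-SVP: it held in eight of ten or more of these steps. This step itself: 15.8 kcal/mol at B3LYP/def2-SVP against 7.5 kcal/mol at B3LYP-D3(BJ)/def2-SVP, 8.3 kcal/mol apart; with the median added 8.2 kcal/mol, 0.7 kcal/mol apart: within the allowance. This step belongs to the 54 steps counted.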